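In `N#C[C:4](=[CH2:7])[CH-:9][N+:8]#[C:5]C1CC1>>N#C[C:4]1=[CH:9][N:8]=[C:5](C2CC2)[CH2:7]1` the bond that has to be made is C5-C7, and no pair of atoms loses its bond altogether. The step drawn here, read from left to right, is a 1,5-electrocyclisation of a C-vinyl nitrile ylide. The reactant `[CH2:7]=[C:4](C#N)[CH-:9][N+:8]#[C:5]C1CC1` is an open chain with formal charges on two neighbouring atoms: N8 carries the positive charge and C9, a carbon bearing one hydrogen, the negative one. N8 is triply bonded to C5, and C5 carries a cyclopropyl group. On the other side of C9 stands C4, which bears the cyano group and is doubly bonded to the methylene end C7. The new bond joins the two ends of this five-atom chain, C5 and C7. C4-C7 drops to a single bond, C9-C4 rises to a double bond, and C5-N8 drops to a double bond. The product `N#C[C:4]1=[CH:9][N:8]=[C:5](C2CC2)[CH2:7]1` is neutral and holds a new five-membered ring with one nitrogen, N8; C5 now bears the cyclopropyl group, N8 and C7, and C7 is a ring methylene. Geometries from B3LYP-D3(BJ)/def2-SVP; on them electronic energies in the gas phase, barriers from the reactant at its lowest located minimum. At B3LYP-D3(BJ)/def2-SVP this step's barrier is 12.2 kcal/mol, at B3LYP-D3(BJ)/def2-TZVP 11.1 kcal/mol: a move by -1.1 kcal/mol. Over 145 steps of the class, computed alike, that change has a median of -0.6 kcal/mol; its middle eight tenths run from -1.0 kcal/mol to -0.4 kcal/mol: this step lies under the lower end of that span. For a next step of this class computed alike, add the class's median to its barrier at B3LYP-D3(BJ)/def2-SVP and allow 0.4 kcal/mol either way for the barrier at B3LYP-D3(BJ)/def2-TZVP: the sum lay that near in eight of ten or more of the steps counted. With nothing added this step's barriers at B3LYP-D3(BJ)/def2-SVP and at B3LYP-D3(BJ)/def2-TZVP lie 1.1 kcal/mol apart; the sum comes to 11.6 kcal/mol with the median, 0.5 kcal/mol away: outside the allowance. This step belongs to the 145 steps counted.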